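`Clc1ccccc1[CH2:7]/[CH:2]=[CH:6]\[CH:5]=[CH:8]/[CH:3]=[CH2:9]`

I start with what sits on the reacting atoms. C7 carries H7 and a chlorophenyl ring, with the chlorine on the ring carbon next to the point of attachment. C9 is a bare methylene end. Five carbons lie between them: C2, C6, C5, C8, C3. The chain has three double bonds, C2-C6, C5-C8 and C3-C9. I write the whole step out: `Clc1ccccc1[CH2:7]/[CH:2]=[CH:6]\[CH:5]=[CH:8]/[CH:3]=[CH2:9]>>Clc1ccccc1/[CH:7]=[CH:2]/[CH:6]=[CH:5]\[CH:8]=[CH:3]/[CH3:9]`.

As drawn, from left to right, this step is a [1,7]-sigmatropic hydrogen shift.

I read off what changes. H7-C7 breaks. H7-C9 forms. C7-C2 rises to a double bond, and C2-C6 drops to a single bond. C6-C5 rises to a double bond, and C5-C8 drops to a single bond. C8-C3 rises to a double bond, and C3-C9 drops to a single bond. C9 ends up as a methyl group.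

How high should this go? The forecaster reasoned that the ring on C7 would spread the partial radical or anionic character at that end. It expected this to ease the barrier somewhat. How far down should the step lead? The forecaster argued that conjugation of the new triene with the ring should stabilise the product. It reasoned that an internal alkene bearing a methyl group should add to that. It expected a small cost from the cis linkages and the aryl substitution.

Now I want an energy, so I fix the convention: barriers are counted from the reactant at its lowest located minimum; unless something else is named they are given in electronic energy, in the gas phase, at ωB97M-V/def2-TZVP//B3LYP-D3(BJ)/def2-SVP. The calculation gives a barrier of 26.0 kcal/mol in electronic energy above the reactant at its lowest located minimum at ωB97M-V/def2-TZVP//B3LYP-D3(BJ)/def2-SVP in the gas phase. The blind forecast of 26.0 kcal/mol for the barrier in electronic energy above the reactant at its lowest located minimum at ωB97M-V/def2-TZVP//B3LYP-D3(BJ)/def2-SVP in the gas phase is exactly the calculated value and counts as a hit.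

Now the zero. I can also start the count at the end of the path itself. Counted that way, I have a barrier of 20.8 kcal/mol in electronic energy above the minimum at the reactant end of the path at ωB97M-V/def2-TZVP//B3LYP-D3(BJ)/def2-SVP in the gas phase.

Next I keep the geometries and change the level. The barrier in electronic energy above the reactant at its lowest located minimum in the gas phase, always with the saddle point and the minima on both sides as optimised at B3LYP-D3(BJ)/def2-SVP, comes to 18.8 kcal/mol at B3LYP-D3(BJ)/def2-SVP, 21.0 kcal/mol at B3LYP-D3(BJ)/def2-TZVP, 24.1 kcal/mol at M06-2X/6-311+G(d,p), 24.6 kcal/mol at M06-2X/def2-TZVP and 26.0 kcal/mol at ωB97M-V/def2-TZVP. I go through the shifts one at a time, basis first. Set against B3LYP-D3(BJ)/def2-SVP, B3LYP-D3(BJ)/def2-TZVP//B3LYP-D3(BJ)/def2-SVP raises the barrier, counted from the reactant at its lowest located minimum, by 2.2 kcal/mol, both in electronic energy in the gas phase. Then the functional changes as well. Set against B3LYP-D3(BJ)/def2-SVP, M06-2X/6-311+G(d,p)//B3LYP-D3(BJ)/def2-SVP raises the barrier, counted from the reactant at its lowest located minimum, by 5.4 kcal/mol, both in electronic energy in the gas phase. One more change of basis comes next. Set against B3LYP-D3(BJ)/def2-SVP, M06-2X/def2-TZVP//B3LYP-D3(BJ)/def2-SVP raises the barrier, counted from the reactant at its lowest located minimum, by 5.8 kcal/mol, both in electronic energy in the gas phase.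

Last, where the step leads. The path ends with a reaction energy of -4.2 kcal/mol in electronic energy between the minima at the two ends of the path at ωB97M-V/def2-TZVP//B3LYP-D3(BJ)/def2-SVP in the gas phase. The calculation also has a reaction energy of -7.7 kcal/mol in electronic energy between the minima at the two ends of the path at B3LYP-D3(BJ)/def2-SVP in the gas phase. I also find a reaction energy of -3.4 kcal/mol in electronic energy between the separate, relaxed molecules of the two sides at ωB97M-V/def2-TZVP//B3LYP-D3(BJ)/def2-SVP in the gas phase. The blind forecast of -9.0 kcal/mol for the reaction energy in electronic energy between the separate, relaxed molecules of the two sides at ωB97M-V/def2-TZVP//B3LYP-D3(BJ)/def2-SVP in the gas phase lies 5.6 kcal/mol under the calculated value.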